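`C[N:9]=[N+:6]=[N-:5].C[C:3](C=O)=[CH2:4]>>C[N:9]1[N:6]=[N:5][CH2:4][C@:3]1(C)C=O`

`C[N:9]=[N+:6]=[N-:5].CC(=O)[C:3](C)=[CH2:4]>>CC(=O)[C@@:3]1(C)[N:9](C)[N:6]=[N:5][CH2:4]1`

Each of the two reactions drawn here, read from left to right, is a 1,3-dipolar cycloaddition of an azide to an alkene.

Both reactions start from the same azide, methyl azide, whose chain of three nitrogen atoms runs from N9, which carries the methyl group, through N6 to the terminal N5. Both alkenes share one frame as well: C3 is doubly bonded to the methylene carbon C4 and carries a methyl group. In the formyl member and in the acetyl member alike, the new bonds are N9-C3 and N5-C4, so the two ends of the azide add across the alkene. Two bonds form and no pair of atoms comes apart. C3-C4 drops to a single bond, N9-N6 drops to a single bond, and N6 and N5 are joined by a double bond in the product. The one group that is changed stands on C3, an atom that gains a bond: the formyl member has a formyl group there, with a hydrogen on the carbonyl carbon, and the acetyl member has an acetyl group, with a methyl group on that carbon. Each product is a triazoline, a five-membered ring of N9, N6, N5, C4 and C3. In it N9 carries its methyl group, C4 is a ring methylene, and C3 bears the methyl group and the formyl or acetyl group.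

Each structure is optimised at B3LYP-D3(BJ)/def2-SVP, and the harmonic frequencies are computed on it at the same level; both members' barriers are counted from the separated molecules; gaps of 1.0 kcal/mol or less are left uncalled; every barrier below is computed at B3LYP-D3(BJ)/def2-SVP in the gas phase; zero-point-corrected means that the zero-point energy of the harmonic vibrations is added to the electronic energy. In electronic energy the calculation gives 11.7 kcal/mol for the formyl member and 10.7 kcal/mol for the acetyl member: 1.0 kcal/mol apart, and so too close to call. In the zero-point-corrected energy one finds a barrier of 12.9 kcal/mol for the formyl member and of 11.8 kcal/mol for the acetyl member; the acetyl member's is the lower by 1.1 kcal/mol. The change from electronic energy to the zero-point-corrected energy moves the formyl member's barrier by +1.2 kcal/mol and the acetyl member's by +1.1 kcal/mol; the acetyl member's barrier less the formyl member's makes a gap of -1.0 kcal/mol before the change and of -1.1 kcal/mol after, a move of 0.1 kcal/mol. Among 837 counted pairs that 758 reactions of the class form, the same change of the kind of energy moves a barrier by 1.2 kcal/mol in the median and a pair's gap by 0.1 kcal/mol, sizes without sign; eight of ten gaps move by 0.2 kcal/mol or less; 487 of the pairs have a gap that is called in electronic energy: in the zero-point-corrected energy the order is kept in 466 of these, turned round in none and too close to call in 21; this pair is one of those counted. When a further pair of the class is taken up, the gap in electronic energy carries over to the zero-point-corrected energy as it is, within 0.2 kcal/mol in eight cases of ten; a barrier by itself moves by 1.2 kcal/mol in the median, at least twice as far as a gap (0.1 kcal/mol); none of these numbers says how accurate the harmonic treatment is. With 0.1 kcal/mol, the move of this pair's gap lies within the allowance of 0.2 kcal/mol; in electronic energy the two are too close to call; in the zero-point-corrected energy the acetyl member has the lower barrier.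

How often such an estimate holds was counted on some computed cases of the class; for further cases it may hold less often.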